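Where along its path does the saddle point of this step lie, and does it stand with the other steps of its class?

Let us begin at the reactant end of the path, where every bond is still as drawn on the left of the reaction: `c1cc(/[CH:7]=[CH:5]/[CH2:1][B:3]2OCCO2)ccn1>>c1cc([C@@H:7]([CH:5]=[CH2:1])[B:3]2OCCO2)ccn1`. The molecule at that end is `C(=C\c1ccncc1)/CB1OCCO1`, and the molecule at the other end is `C=C[C@@H](B1OCCO1)c1ccncc1`. The step drawn here, read from left to right, is a 1,3-borotropic shift of an allylboron compound.

Now take the left side slowly, atom by atom. The carbon chain of the step runs C1, C5, C7. C1 is a methylene carbon: it carries two hydrogens and is bonded to B3 and to C5. C5 carries one hydrogen and is joined to C7 by the double bond of the chain. C7 carries one hydrogen and a pyridine ring, bonded through the ring carbon opposite the ring nitrogen. B3 has three bonds: one to C1 and one to each of two oxygens.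

The boron atom belongs to a five-membered ring, made up of boron, two oxygens and the two carbons that bridge those oxygens.

Now read across the arrow. Boron starts at one end of the chain and finishes at the other. B3-C7 forms. B3-C1 breaks. C1-C5 rises to a double bond. C5-C7 drops to a single bond.

Look at what each carbon bears on the right side. C1 is now a methylene end, with its two hydrogens, and it is doubly bonded to C5. C5 keeps its one hydrogen, and the two carbons form a vinyl group on C7. C7 now holds four different groups: its hydrogen, the pyridine ring, the vinyl group and B3. It is a stereocentre, drawn as one of its two mirror forms. Around B3 the two oxygens and their ring stay as drawn on both sides of the reaction, and the pyridine ring stays on C7.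

Energies are electronic, at B3LYP-D3(BJ)/def2-SVP in the gas phase, counted from the minimum at the reactant end of the path; how far a bond has come means the share made of its change in Wiberg bond order between the path's two ends. 41.7 kcal/mol up to the saddle point, +6.0 kcal/mol from end to end of the path. The saddle point in numbers: B3-C7 1.85 Å (bond order 0.48) and B3-C1 1.92 Å (bond order 0.43). There the two forming and breaking bonds have come 54% of their way on the mean; in its class, 135 steps computed alike, the median is 54% and eight of ten lie between 49% and 59%: this step lies inside that span. Up to a reaction energy of +4.5 kcal/mol, their median, these steps make up the less uphill half, with saddle points at a median of 52%; the other half at 54%: 2 points apart, the less uphill half the less far along, but step by step the tie is weak (a correlation of +0.49 between reaction energy and progress; under +0.50): in this class the two halves do not part clearly; this step is of the more uphill half. Three classes computed alike, in the order of their median reaction energies, each with that median and with the median of how far the bonds have come at its saddle points: 127 steps of the kind a 1,2-shift of hydrogen in a singlet carbene: -55.2 kcal/mol, 48%; 49 steps of the kind a 1,3-dipolar cycloaddition of a diazo compound to a thiocarbonyl group: -23.1 kcal/mol, 31%; this step's own class, 135 steps: +4.5 kcal/mol, 54%. On a next step of this step's class allow for 5 points to either side of the class's median: eight of ten or more of its steps lie within that.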